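`Clc1ccc(/[CH:9]=[S+:2]/[O-:6])cc1.FC(F)(F)[C:7]#[CH:8]`

Only one thing differs between these two reactions: the group on C7 of the alkyne, trifluoromethyl in one member and cyclopropyl in the other. The trifluoromethyl member is drawn as `Clc1ccc(/[CH:9]=[S+:2]/[O-:6])cc1.FC(F)(F)[C:7]#[CH:8]>>FC(F)(F)[C:7]1=[CH:8][C@H:9](c2ccc(Cl)cc2)[S:2][O:6]1`. The cyclopropyl member takes the same partner, `[O-]/[S+]=C/c1ccc(Cl)cc1`, and brings `C#CC1CC1` in place of `C#CC(F)(F)F`, ending at `Clc1ccc([C@@H]2C=C(C3CC3)OS2)cc1`.

Reading the labels, C9 bonds to C8 and O6 bonds to C7, closing a ring of five atoms: C9, C8, C7, O6 and S2. C9-S2 drops to a single bond, and C7-C8 drops from a triple to a double bond. The varied group hangs directly on C7, an atom that gains a new bond in this step, while C8 carries only its hydrogen.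

Anyone planning this swap has some plain questions. What happens to the barrier? Does the bond at C7 stand at a different distance at the transition state, and what about the bond at C8? Where does each reaction end up?

Start with the barrier, where one convention holds throughout: barriers are counted from the separated molecules; unless something else is named they are given in electronic energy, in the gas phase, at ωB97M-V/def2-TZVP//B3LYP-D3(BJ)/def2-SVP. In the calculation, going from the trifluoromethyl member to the cyclopropyl member raises the barrier in electronic energy above the separated molecules at ωB97M-V/def2-TZVP//B3LYP-D3(BJ)/def2-SVP in the gas phase by 1.4 kcal/mol, from 17.0 kcal/mol to 18.4 kcal/mol. A second pair of barriers stands beside those two: the barrier in electronic energy above the separated molecules at B3LYP-D3(BJ)/def2-SVP in the gas phase for the trifluoromethyl member, 8.3 kcal/mol, is lower than that for the cyclopropyl member, 9.7 kcal/mol.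

Now the transition states. The group stands on C7. The bond to ask about next is O6-C7. In the optimised structures, O6-C7 at the transition state of the trifluoromethyl member, 2.09 Å, is shorter than that bond at the transition state of the cyclopropyl member, 2.25 Å. The other new bond is C9-C8, at the terminal carbon of the alkyne. Here the calculation finds that C9-C8 at the transition state of the cyclopropyl member, 2.13 Å, is shorter than that bond at the transition state of the trifluoromethyl member, 2.25 Å.

How far have the two new bonds come? Here by bond order is meant the Wiberg bond order in the IAO basis, at B3LYP-D3(BJ)/def2-SVP. Across the pair, the mean share of their change in bond order that the two forming bonds have made at the transition state of the trifluoromethyl member, 29%, and that at the transition state of the cyclopropyl member, 30%, are about the same. On the path as a whole, the transition state is early in both members. How evenly do the two new bonds form? Comparing the two, the synchronicity at the transition state of the trifluoromethyl member, 0.94, is larger than that at the transition state of the cyclopropyl member, 0.77.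

The end of the step is the closed ring in both members, and there the reaction energy in electronic energy between the separate, relaxed molecules of the two sides at ωB97M-V/def2-TZVP//B3LYP-D3(BJ)/def2-SVP in the gas phase for the trifluoromethyl member, -56.2 kcal/mol, is lower than that for the cyclopropyl member, -53.6 kcal/mol.

Does the O6-C7 distance at the transition state go along with the barrier here?

In this pair the lower barrier in electronic energy above the separated molecules at ωB97M-V/def2-TZVP//B3LYP-D3(BJ)/def2-SVP in the gas phase goes with the shorter O6-C7 distance at the transition state.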